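`COC(=O)[c:8]1o[cH:1][cH:4][cH:6]1.C1CC([CH:3]=[O:9])C1`

Student: How high is the barrier of this step, and how far does the number differ from level to level?

Tutor: The bonds to be made are C1-C3 and C8-O9, in the reaction `COC(=O)[c:8]1o[cH:1][cH:4][cH:6]1.C1CC([CH:3]=[O:9])C1>>COC(=O)[C@:8]12O[C@H:1]([CH:4]=[CH:6]1)[C@@H:3](C1CCC1)[O:9]2`. C1 and C8 are the two ring carbons joined to the ring oxygen, and C8 carries the ester group. C3 and O9 are the carbon and oxygen of the aldehyde group, and C3 carries the cyclobutyl ring. C3-O9 drops to a single bond. C1-C4 and C6-C8 drop to single bonds, while C4-C6 rises to a double bond. The step drawn here, read from left to right, is a hetero-Diels-Alder reaction of a diene with a heterodienophile.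

At the saddle point the reacting atoms form a ring of six atoms, and this transition state is exo, with cyclobutyl as the reference group. The saddle point and the minima on both sides were optimised at B3LYP-D3(BJ)/def2-SVP, and every other level here is a single point on those geometries. So two questions are open. How high is the barrier at each level? And how far does each value stand from the one at the geometry's own level?

One convention comes ahead of the numbers: energies are given in electronic energy at B3LYP-D3(BJ)/def2-SVP in the gas phase and a barrier is counted from the separated molecules, unless something else is named. For the geometry's own level, the calculation gives a 26.3 kcal/mol barrier at B3LYP-D3(BJ)/def2-SVP in the gas phase, in electronic energy, above the separated molecules. The next single point yields a 25.6 kcal/mol barrier at B3LYP-D3(BJ)/6-31G(d)//B3LYP-D3(BJ)/def2-SVP in the gas phase, in electronic energy, above the separated molecules. Moving on to the next name, we find a 25.7 kcal/mol barrier at M06-2X/6-31G(d)//B3LYP-D3(BJ)/def2-SVP in the gas phase, in electronic energy, above the separated molecules. Its partner with the other basis set comes to a 27.6 kcal/mol barrier at M06-2X/6-311+G(d,p)//B3LYP-D3(BJ)/def2-SVP in the gas phase, in electronic energy, above the separated molecules. The computed value at the next level is a 25.1 kcal/mol barrier at PBE0-D3(BJ)/def2-TZVP//B3LYP-D3(BJ)/def2-SVP in the gas phase, in electronic energy, above the separated molecules. The remaining level brings a 26.8 kcal/mol barrier at ωB97X-D/def2-SVP//B3LYP-D3(BJ)/def2-SVP in the gas phase, in electronic energy, above the separated molecules.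

Now the other end of the path, taken in the same order. The two levels of the opening pair give a 9.7 kcal/mol reaction energy at B3LYP-D3(BJ)/def2-SVP in the gas phase, in electronic energy, between the separate, relaxed molecules of the two sides and a 9.1 kcal/mol reaction energy at B3LYP-D3(BJ)/6-31G(d)//B3LYP-D3(BJ)/def2-SVP in the gas phase, in electronic energy, between the separate, relaxed molecules of the two sides. The next pair gives a 2.3 kcal/mol reaction energy at M06-2X/6-31G(d)//B3LYP-D3(BJ)/def2-SVP in the gas phase, in electronic energy, between the separate, relaxed molecules of the two sides and a 6.1 kcal/mol reaction energy at M06-2X/6-311+G(d,p)//B3LYP-D3(BJ)/def2-SVP in the gas phase, in electronic energy, between the separate, relaxed molecules of the two sides. The last two levels give a 6.7 kcal/mol reaction energy at PBE0-D3(BJ)/def2-TZVP//B3LYP-D3(BJ)/def2-SVP in the gas phase, in electronic energy, between the separate, relaxed molecules of the two sides and a 4.7 kcal/mol reaction energy at ωB97X-D/def2-SVP//B3LYP-D3(BJ)/def2-SVP in the gas phase, in electronic energy, between the separate, relaxed molecules of the two sides.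

That leaves the second question, level by level. Set against B3LYP-D3(BJ)/def2-SVP, B3LYP-D3(BJ)/6-31G(d)//B3LYP-D3(BJ)/def2-SVP moves the barrier, counted from the separated molecules, by 0.7 kcal/mol: the two values count as about the same; both barriers are in electronic energy in the gas phase. Next in line, set against B3LYP-D3(BJ)/def2-SVP, M06-2X/6-31G(d)//B3LYP-D3(BJ)/def2-SVP moves the barrier, counted from the separated molecules, by 0.6 kcal/mol: the two values count as about the same; both barriers are in electronic energy in the gas phase. With the other basis set, set against B3LYP-D3(BJ)/def2-SVP, M06-2X/6-311+G(d,p)//B3LYP-D3(BJ)/def2-SVP raises the barrier, counted from the separated molecules, by 1.3 kcal/mol; both barriers are in electronic energy in the gas phase. At the next level, set against B3LYP-D3(BJ)/def2-SVP, PBE0-D3(BJ)/def2-TZVP//B3LYP-D3(BJ)/def2-SVP lowers the barrier, counted from the separated molecules, by 1.2 kcal/mol; both barriers are in electronic energy in the gas phase. And for the remaining level, set against B3LYP-D3(BJ)/def2-SVP, ωB97X-D/def2-SVP//B3LYP-D3(BJ)/def2-SVP moves the barrier, counted from the separated molecules, by 0.5 kcal/mol: the two values count as about the same; both barriers are in electronic energy in the gas phase.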